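Here is the step, `COC[C:4](=[O:1])[CH:9]=[C:6]=[O:3].C[C:8]#[CH:2]>>COC[c:4]1[o:1][cH:2][c:8](C)[c:6](=[O:3])[cH:9]1`: which bonds have to be made and broken, and how far along its path does the saddle point lie, compared with other steps of its kind?

Two bonds have to be made. O1-C2 joins the ketone oxygen of the oxoketene to the terminal carbon of the alkyne, and C6-C8 joins the ketene carbon to the alkyne carbon that carries the methyl group. Nothing is broken outright: every other change is a change of order in a bond already there. Both new bonds link the two molecules on the left of the arrow. As drawn, from left to right, this step is a [4+2] cycloaddition of an alpha-oxoketene with an alkyne to a 4H-pyran-4-one.

Take the oxoketene. Its chain of reacting atoms runs O1, C4, C9, C6, and O3 stands at the end of it as the ketene oxygen. O1 is double-bonded to C4, C4 is singly bonded to C9, C9 is double-bonded to C6, and C6 is double-bonded to O3. C4 carries the methoxymethyl group, whose methylene carbon stands directly on the ketone carbon. C9 carries one hydrogen and sits between the ketone carbon and the ketene carbon. C6 is bonded to C9 and O3 alone.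

Now the alkyne. C2 and C8 are joined by the triple bond. C2 is the terminal carbon and carries one hydrogen, and C8 carries the methyl group. The two ends of the alkyne differ, and the drawing pairs them in one way: the hydrogen-bearing carbon C2 goes to O1, and the methyl-bearing carbon C8 goes to C6.

What stands on the right is a single molecule with a ring. The ring is six-membered and holds one oxygen. Going round it from O1, one meets C2, C8, C6, C9 and C4, and comes back to O1.

Read the order changes against the drawing. C4-C9 rises to a double bond. O1-C4 drops to a single bond, and O1 is now the ring oxygen between C4 and C2. C9-C6 drops to a single bond. C2-C8 drops to a double bond. C6-O3 is drawn as a carbon-oxygen double bond on both sides of the arrow, and O3 ends as the ketone oxygen on the ring. In the product the methoxymethyl group stands on C4, next to O1, the methyl group stands on C8, next to C6, and C2 and C9 each keep their one hydrogen.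

Counted from the complex of the two partners, the energies are electronic, at B3LYP-D3(BJ)/def2-SVP in the gas phase; how far a bond has come is measured by the share made of its change in Wiberg bond order from end to end of the path. This step's barrier is 21.8 kcal/mol and its reaction energy -55.7 kcal/mol. The saddle point has O1-C2 at 2.19 Å (bond order 0.20) and C6-C8 at 2.16 Å (bond order 0.30). 23%: so far, on the mean, the two forming bonds have come at the saddle point; over 244 steps of the class, computed alike, the median is 24%, and the middle eight tenths run from 15% to 27%: this step lies inside that span. Of these steps the half with a reaction energy of -58.4 kcal/mol or under has its saddle points at a median of 23%, the other half at 25%: in this class the bonds have come less far at the saddle points of the more downhill steps; this step is of the less downhill half. Beside two other classes computed alike, from the most downhill on, each with its median reaction energy and the median of how far the bonds have come at its saddle points: this step's own class, 244 steps: -58.4 kcal/mol, 24%; 103 steps of the kind a Wolff rearrangement: -23.2 kcal/mol, 40%; 386 steps of the kind a cheletropic loss of carbon monoxide from a cyclic ketone to a diene: +28.9 kcal/mol, 58%. Over the steps of this step's class the bond in O1-C2's place is the further along at the saddle point in 0 of every 100, the one in C6-C8's place in 67; in 33 the two are level or no call can be made; for this step no call can be made. Within 9 points of the median of this step's class: there lie eight of ten or more of its steps, and so much a next step of the class has to allow for; less far the more downhill that next step is. At the more reliable ωB97M-V/def2-TZVP the median reaction energy for the Wolff rearrangement would be about -33 kcal/mol in place of -23.2 kcal/mol.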